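Groups at the reacting atoms, read off `C[O:3][CH:4]1CN[C:7](=O)[O:5]1>>C[O:3][C:7](=O)NC[CH:4]=[O:5]`: C4 carries the methoxy oxygen O3, the ring oxygen O5, one hydrogen and a ring methylene. C7 is a carbonyl carbon, bonded to O5, to its carbonyl oxygen and to a ring nitrogen that bears one hydrogen. O3 bears a methyl group, and O5 links C4 and C7. By its class are meant the steps of two public data sets, computed anew, that share its pattern of bonds formed, broken and changed in order between the same elements.

The reactant is a cyclic carbamate with a five-membered ring. Going round that ring: an oxygen, the carbonyl carbon, the nitrogen, the methylene, and the carbon with the methoxy group. Two oxygens therefore sit on one ring carbon. Reactant and product are isomers: nothing enters and nothing leaves, and one molecule goes to one molecule.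

Now the changes, which all sit on four atoms: C4, C7, O3 and O5. The methoxy group changes carbons: C4-O3 breaks and C7-O3 forms. C7-O5 breaks in the same step, and this opens the ring. C4-O5 rises to a double bond. At the saddle point the reacting atoms form a ring of four atoms. The methylene, the nitrogen and the carbonyl oxygen on C7 appear in none of the bond changes, and the methyl group stays on O3.

New in the product `C[O:3][C:7](=O)NC[CH:4]=[O:5]`: the chain is open, C7 now bears the methoxy group as an open-chain methyl carbamate, and C4 is an aldehyde carbon with O5 as its carbonyl oxygen.

On geometries from B3LYP-D3(BJ)/def2-SVP throughout: electronic energies in the gas phase, with barriers from the minimum at the reactant end of the path. This step's barrier is 68.1 kcal/mol at M06-2X/def2-TZVP and 64.0 kcal/mol at ωB97M-V/def2-TZVP: it moves by -4.1 kcal/mol. Eight of ten of the 112 steps of its class computed alike show a move between -5.0 kcal/mol and -2.8 kcal/mol, with a median of -3.6 kcal/mol: this step lies inside that span. What to allow for on a next step of this class computed alike: 1.4 kcal/mol around the barrier at M06-2X/def2-TZVP with the class's median added, as in eight of ten or more of these steps. On this step itself 68.1 kcal/mol with the median added gives 64.5 kcal/mol, 0.5 kcal/mol from the 64.0 kcal/mol at ωB97M-V/def2-TZVP: within that allowance; with nothing added the two barriers lie 4.1 kcal/mol apart; this step is one of the 112 steps counted.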